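Start with what you can read off the drawing, the groups on and next to the reacting atoms: `Brc1ccc(C[C:1]#[CH:4])cc1.C[B:5](Cl)[Cl:9]>>C[B:5](Cl)/[CH:4]=[C:1](/Cc1ccc(Br)cc1)[Cl:9]`. The step drawn here, read from left to right, is a haloboration of an alkyne, boron and the halogen adding to one side over four centres.

What do you see on the left? The first molecule, `[CH:4]#[C:1]Cc1ccc(Br)cc1`, is a terminal alkyne: C4 carries one hydrogen, and C1 carries a methylene group, which links it to a benzene ring with a bromine para to that methylene. Its partner, `C[B:5](Cl)[Cl:9]`, is a boron compound: B5 carries a methyl group and two chlorines, and one of those chlorines is Cl9. And on the right? The product, `C[B:5](Cl)/[CH:4]=[C:1](\[Cl:9])Cc1ccc(Br)cc1`, is a single molecule, an alkene with boron on one end. C4 carries B5 and a hydrogen, and C1 carries Cl9 and the methylene group. Across the double bond, B5 and Cl9 are drawn cis to each other, and B5 and the methylene group trans. Which bonds are new? C4-B5 and C1-Cl9. Which bond is gone? B5-Cl9: Cl9 passes from boron to C1. And C4-C1? It is drawn triple on the left and double on the right.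

The geometries come from B3LYP-D3(BJ)/def2-SVP and stay the same at both levels; each reaction energy is taken between the separate, relaxed molecules of the two sides; the energies are electronic, in the gas phase. For this step the calculation gives a reaction energy of -16.6 kcal/mol at M06-2X/def2-TZVP and of -18.0 kcal/mol at ωB97M-V/def2-TZVP; the shift is -1.4 kcal/mol. For this class (62 counted steps), the shift has a median of -1.2 kcal/mol, eight of ten from -1.7 kcal/mol to -0.5 kcal/mol; this step, one of those counted, lies inside that span. For a further step in this class, its reaction energy at M06-2X/def2-TZVP less 1.2 kcal/mol stands for the one at ωB97M-V/def2-TZVP, usually to within 0.7 kcal/mol, that span's farthest reach from its median; it is the shift's spread that the margin measures: how near either level comes to the true value is another matter. Applied to this step, the rule turns -16.6 kcal/mol into -17.8 kcal/mol (less 1.2 kcal/mol), against -18.0 kcal/mol at ωB97M-V/def2-TZVP, a gap of 0.2 kcal/mol, inside the margin.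

How often such an estimate holds was counted on some computed cases of the class; for further cases it may hold less often.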